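We have two bonds to make, and we read them off the board: `c1cc([C:5]([CH:6]=[C:8]=[O:7])=[O:2])ccn1.C[C:10]#[CH:9]>>C[c:10]1[o:2][c:5](-c2ccncc2)[cH:6][c:8](=[O:7])[cH:9]1`. O2-C10 forms and C8-C9 forms, and no bond breaks as drawn. O2 is the oxygen on C5, which also carries the pyridine ring. C8 is the central carbon of the ketene, with O7 on it. C10 is the alkyne carbon with the methyl group, and C9 is the terminal one. The new ring in the product is six-membered. In that ring O2-C5 drops to a single bond, C6-C8 drops to a single bond, C9-C10 drops from a triple to a double bond, and C5-C6 gains double-bond character.

The step drawn here, read from left to right, is a [4+2] cycloaddition of an alpha-oxoketene with an alkyne to a 4H-pyran-4-one.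

So how high is the saddle point between these two ends? Which kind of energy do we quote for it, and where do we start counting? Let us fix a convention first: unless something else is named, an energy here is an electronic energy at ωB97M-V/def2-TZVP on geometries from B3LYP-D3(BJ)/def2-SVP in the gas phase, and a barrier is counted from the separated molecules. On that footing the saddle point carries a 19.2 kcal/mol barrier in electronic energy above the separated molecules at ωB97M-V/def2-TZVP//B3LYP-D3(BJ)/def2-SVP in the gas phase.

We keep the same saddle point and the same separated molecules, and we walk through the kinds of energy one rung at a time. The first rung brings a 20.2 kcal/mol barrier in electronic energy with zero-point energy above the separated molecules at ωB97M-V/def2-TZVP//B3LYP-D3(BJ)/def2-SVP in the gas phase. The second rung brings a 19.5 kcal/mol barrier in enthalpy above the separated molecules at ωB97M-V/def2-TZVP//B3LYP-D3(BJ)/def2-SVP in the gas phase. The third rung brings a 31.7 kcal/mol barrier in free energy (harmonic, 1 atm) above the separated molecules at ωB97M-V/def2-TZVP//B3LYP-D3(BJ)/def2-SVP in the gas phase.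

Now we look at the soft vibrations. The treatment of low modes after Grimme gives each vibration an entropy between that of a harmonic oscillator and that of a free rotor, closer to the rotor the softer the vibration, while zero-point energy and enthalpy stay harmonic. On the board this treatment brings a 32.1 kcal/mol barrier in free energy (low modes after Grimme, 1 atm) above the separated molecules at ωB97M-V/def2-TZVP//B3LYP-D3(BJ)/def2-SVP in the gas phase.

The standard state is the last thing on this ladder. The harmonic treatment then stands at a 29.8 kcal/mol barrier in free energy (harmonic, 1 M) above the separated molecules at ωB97M-V/def2-TZVP//B3LYP-D3(BJ)/def2-SVP in the gas phase. The treatment after Grimme stands at a 30.2 kcal/mol barrier in free energy (low modes after Grimme, 1 M) above the separated molecules at ωB97M-V/def2-TZVP//B3LYP-D3(BJ)/def2-SVP in the gas phase.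

Now we move the zero. The two partners also form a complex at the reactant end of the path, and we can start the count there. That count gives a 23.1 kcal/mol barrier in electronic energy above the complex of the two partners at ωB97M-V/def2-TZVP//B3LYP-D3(BJ)/def2-SVP in the gas phase. On the same saddle point we can also write a 25.6 kcal/mol barrier in free energy (low modes after Grimme, 1 M) above the complex of the two partners at ωB97M-V/def2-TZVP//B3LYP-D3(BJ)/def2-SVP in the gas phase.

How far apart do the two zeros lie? Counted from the complex of the two partners the barrier in electronic energy at B3LYP-D3(BJ)/def2-SVP in the gas phase is 5.5 kcal/mol higher than counted from the separated molecules. Keep basis-set superposition in mind: with a double-zeta basis, partners that sit close use each other's basis functions, so the complex and the saddle point both come out a few kcal/mol too low relative to the separated molecules.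

Where does the step lead? The step has a reaction energy of -54.2 kcal/mol in electronic energy between the minima at the two ends of the path at ωB97M-V/def2-TZVP//B3LYP-D3(BJ)/def2-SVP in the gas phase. The geometry level has a reaction energy of -58.7 kcal/mol in electronic energy between the minima at the two ends of the path at B3LYP-D3(BJ)/def2-SVP in the gas phase.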